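Straight off the drawing of `C[C:8](=[O:2])[CH:7]=[C:9]=[O:1].CS[C:10]#[CH:6]>>CS[c:10]1[o:2][c:8](C)[cH:7][c:9](=[O:1])[cH:6]1`: a methyl group sits on C8, a methylthio group sits on C10, and C7 and C6 carry one hydrogen each.

As drawn, from left to right, this step is a [4+2] cycloaddition of an alpha-oxoketene with an alkyne to a 4H-pyran-4-one.

In the alpha-oxoketene, C8 is a ketone carbon. It holds O2 by a double bond, carries the methyl group, and is joined to C7 by a single bond. C7 is double-bonded to C9, and C9 is double-bonded to O1, so C9 has two double bonds and no hydrogen. Read along the molecule, O2, C8, C7 and C9 make a chain of four atoms, with O1 hanging off its far end. In the alkyne, C10 and C6 share the triple bond. C10 is the inner carbon, attached to sulfur, and the second bond of that sulfur goes to a methyl group. C6 is the terminal carbon.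

Two bonds form, and each joins one molecule to the other. O2-C10 ties the ketone oxygen to the sulfur-bearing alkyne carbon, and C9-C6 ties the ketene carbon to the terminal alkyne carbon. The drawn bonds between these two ends change in the same step: O2-C8 drops to a single bond, C8-C7 rises to a double bond, C7-C9 drops to a single bond, and C10-C6 drops to a double bond. The methyl group on C8 and the methylthio group on C10 stay where they are, and so do the hydrogens on C7 and C6.

New in the product is a six-membered ring of O2, C8, C7, C9, C6 and C10, with one oxygen among its atoms. C9 now bears O1 as a carbonyl oxygen outside that ring, while C10 bears sulfur and O2 on one carbon.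

B3LYP-D3(BJ)/def2-SVP for energies, geometries and harmonic frequencies alike, ideal gases at 298.15 K and 1 atm each; in this class two molecules meet at the saddle point, and barriers count from the separated molecules.

The Gibbs free energy of activation is the electronic barrier plus the changes in zero-point energy and thermal enthalpy, plus the entropy term, which is minus the temperature times the change in entropy.

In electronic energy 5.4 kcal/mol, in free energy 18.0 kcal/mol: this reaction's correction comes to +12.6 kcal/mol.

Two molecules become one unit at the saddle point, so free motion turns into vibration: the entropy term alone comes to +12.1 kcal/mol.

239 reactions of the class are counted: their median correction is +12.7 kcal/mol, and four of five run from +11.4 kcal/mol to +13.9 kcal/mol; here it lies inside that range.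

Among these reactions a correction of +12.7 kcal/mol brought the electronic barrier to the one in free energy, within a margin of 1.3 kcal/mol, in at least four cases in five.

This reaction's own sum, 18.1 kcal/mol, misses the computed 18.0 kcal/mol by 0.1 kcal/mol: inside the margin. B3LYP-D3(BJ)/def2-SVP puts this step's electronic barrier too low: on the same geometries ωB97M-V/def2-TZVP gives 13.7 kcal/mol.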